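Student: How high is the barrier when this diazo compound adds to this alkyne, and where on the path does the transition state lie?

Tutor: Let us begin at the reactant end of the path, where no bond has started to change, and read what is drawn: `COC(=O)[CH:8]=[N+:5]=[N-:3].FC(F)[C:9]#[CH:1]>>COC(=O)[C@@H:8]1[N:5]=[N:3][C:9](C(F)F)=[CH:1]1`. As drawn, from left to right, this step is a 1,3-dipolar cycloaddition of a diazo compound to an alkyne.

In the diazo partner, C8 carries the ester group and one hydrogen, and it is bonded to N5, which bears the formal positive charge. N3 stands at the end of the chain and bears the formal negative charge. In the alkyne, C9 and C1 share a triple bond; C9 carries the difluoromethyl group and C1 carries one hydrogen.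

On the right of the arrow, the same atoms stand in a ring of five atoms: C8, N5, N3, C9 and C1. Read the ring round and the changes appear. Two bonds form, C8-C1 and N3-C9. C8-N5 drops to a single bond. C1-C9, a triple bond in the alkyne, is a double bond in the ring. C8 now has four single bonds: to N5, to C1, to its hydrogen and to the ester carbon. C1 keeps its hydrogen, and N3 is joined to C9, so the difluoromethyl group stands on the ring carbon next to N3.

The drawing leaves your two questions open: the height of the barrier and the place of the transition state on the path. Two conventions come next. The level here is B3LYP-D3(BJ)/def2-SVP in the gas phase and the kind of energy electronic energy, save where another is named; a barrier is measured from the complex of the two partners. Charges are IAO charges and bond orders are Wiberg bond orders in the IAO basis.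

Where does the transition state lie? 33% of the stretch of the path in which the bonds change lies before the transition state. Early or late is judged here by the bond orders: on average the two forming bonds have come 28% of their way at the transition state (early under 40%, late over 60%), which makes it early; the place on the way, in per cent of the stretch, is a second measure. Now look at C8-C1 and N3-C9: the point at 33% of the stretch of the path in which the bonds change has an electronic energy at B3LYP-D3(BJ)/def2-SVP in the gas phase of 19.9 kcal/mol above the complex of the two partners, with 2.19 Å for C8-C1 (bond order 0.33), 2.30 Å for N3-C9 (0.25).

How high is the barrier? It comes out as a barrier of 19.9 kcal/mol at B3LYP-D3(BJ)/def2-SVP in the gas phase, in electronic energy, above the complex of the two partners. Beside it stands a barrier of 20.9 kcal/mol at ωB97M-V/def2-TZVP//B3LYP-D3(BJ)/def2-SVP in the gas phase, in electronic energy, above the complex of the two partners.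

At the transition state the reacting atoms form a ring of five atoms, and the arrangement is s-trans: the oxygen of the non-reacting carbonyl group on C8 stands on the side of its bond to C8 away from the double bond C8-N5. The path runs in one stage.

Now turn to C8-C1 and N3-C9 once more: the point at 97% of the stretch of the path in which the bonds change has an electronic energy at B3LYP-D3(BJ)/def2-SVP in the gas phase of 28.8 kcal/mol below the complex of the two partners, with 1.53 Å for C8-C1 (bond order 0.99), 1.56 Å for N3-C9 (0.98). The path goes on beyond the point at 97% of that stretch: the energy there is still 12.5 kcal/mol above the minimum at the product end of the path. The step as a whole has a -41.3 kcal/mol reaction energy at B3LYP-D3(BJ)/def2-SVP in the gas phase, in electronic energy, between the minima at the two ends of the path.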